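A forecaster approaching this case had the structures, the bonds that change, the level, the medium and the question in hand, and no number of the calculation was in view. The reaction as drawn is `CC(=O)[CH:6]=[N+:2]=[N-:8].CO[C:4]#[CH:5]>>CO[C:4]1=[CH:5][C@@H:6](C(C)=O)[N:2]=[N:8]1`. The step drawn here, read from left to right, is a 1,3-dipolar cycloaddition of a diazo compound to an alkyne. Partner A is `CC(=O)[CH:6]=[N+:2]=[N-:8]`, which bears N2, C6 and N8, and partner B is `[CH:5]#[C:4]OC`, which bears C4 and C5.

Read from the drawing, partner A carries an acetyl group on C6, and its chain of C6, N2 and N8 ends in a terminal nitrogen. Partner B is a triple bond between C4 and C5, with a methoxy group on C4 and a hydrogen on C5. Two bonds form, C6-C5 and N8-C4, and they join the ends of the chain to the ends of the triple bond. C6-N2 drops to a single bond, and C5-C4 drops to a double bond. The drawn product is a five-membered ring of C4, C5, C6, N2 and N8, with the acetyl group still on C6 and the methoxy group still on C4. What the drawing cannot show is how far each of these changes has gone at the saddle point, or what it costs.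

From these structures one would expect the substituents to set the electronics. The forecaster reasoned that the acetyl group would draw electron density out of the diazo unit, and so mistook C6 for the electrophilic end, which in a diazo compound is the terminal nitrogen. It argued that the methoxy group would push electron density mainly onto the far carbon C5. The forecaster concluded that the main interaction would be donation from the alkyne into the diazo unit at the C6-C5 pair. C6-C5 should therefore be well advanced at the transition state. The forecaster judged the terminal nitrogen less nucleophilic, and it expected N8-C4 to lag considerably and stay stretched. The forecaster thought donor and acceptor well matched, and it reasoned that this match should ease the barrier. Conversion of a triple bond and a dipole into two new sigma bonds should release much energy, and the forecaster inferred that the transition state would sit early.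

The calculation locates a saddle point with a single imaginary frequency of 498i cm-1, and the path runs in one stage. Of the stretching of the two forming bonds in the imaginary mode, C6-C5 makes up 57%. The forming distances are the natural quantities to look at next. The optimised structure has C6-C5 measuring 2.28 Å at the transition state; the forecast of 2.10 Å for C6-C5 proved 0.18 Å too short. Across the other forming bond the saddle point shows N8-C4 measuring 2.24 Å. The forecast of 2.60 Å for N8-C4 proved 0.36 Å too long.

A distance is one reading of the saddle point; the bond order is another, and it comes with a definition. By bond order is meant the Wiberg bond order in the IAO basis, by charge the IAO charge, at B3LYP-D3(BJ)/def2-SVP. The bond order of C6-C5 at the transition state, 0.28, and that of N8-C4, 0.26, are about the same. The bonds already present among the reacting atoms can be read the same way, and the saddle point has a C6-N2 bond order of 1.28 at the transition state, a C5-C4 bond order of 2.43 and an N2-N8 bond order of 2.29. Counted as progress from one end of the path to the other, C6-C5 has made 28% of its change in bond order, and N8-C4 has made 24% of its change in bond order. The two forming bonds have made 26% of their change in bond order on average. On the place of the saddle point along the path, the blind forecast that the transition state would be early holds: the saddle point is early. At the far end of the path the ring stands closed, with C6-C5 measuring 1.49 Å at the product end of the path and N8-C4 measuring 1.42 Å.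

Energy is the remaining question, and it needs its own convention. The setting, unless another is named: electronic energy, ωB97M-V/def2-TZVP//B3LYP-D3(BJ)/def2-SVP, the gas phase, with a barrier measured from the complex of the two partners. Next comes a reaction energy that comes to -56.0 kcal/mol in electronic energy between the minima at the two ends of the path at ωB97M-V/def2-TZVP//B3LYP-D3(BJ)/def2-SVP in the gas phase. The barrier can be taken apart into what each partner pays to reach its saddle-point shape and what the two recover in contact. The electronic distortion energy of partner B at B3LYP-D3(BJ)/def2-SVP in the gas phase, 10.5 kcal/mol, is smaller than that of partner A, 19.1 kcal/mol. The 19.1 kcal/mol of electronic energy to distort partner A, the 10.5 kcal/mol of electronic energy to distort partner B and the electronic interaction energy of -14.9 kcal/mol between them add up to the barrier of 14.7 kcal/mol in electronic energy above the separated molecules at B3LYP-D3(BJ)/def2-SVP in the gas phase. The calculation then arrives at a barrier of 21.4 kcal/mol in electronic energy above the complex of the two partners at ωB97M-V/def2-TZVP//B3LYP-D3(BJ)/def2-SVP in the gas phase. The blind forecast of 14.0 kcal/mol for the barrier in electronic energy above the complex of the two partners at ωB97M-V/def2-TZVP//B3LYP-D3(BJ)/def2-SVP in the gas phase proved 7.4 kcal/mol too low.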